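Read as drawn, `O=[C:1]=[CH:4]Cl.CCO[CH:5]=[CH2:8]>>CCO[C@@H:5]1[C:1](=O)[C@@H:4](Cl)[CH2:8]1` places a chlorine on one reacting carbon and an ethoxy group on another. As drawn, from left to right, this step is a [2+2] cycloaddition of a ketene with an alkene to a cyclobutanone. The left side holds two molecules. The first, `O=[C:1]=[CH:4]Cl`, is chloroketene: C1 is the ketene carbon, doubly bonded both to its oxygen and to C4, and it carries no hydrogen. C4 bears the chlorine and one hydrogen, which places the halogen directly next to C1. The second, `[CH2:8]=[CH:5]OCC`, is ethyl vinyl ether, and C5 and C8 are the two carbons of its alkene. C5 bears the oxygen of the ethoxy group and one hydrogen. C8 is a methylene end, with two hydrogens and no further group. Four carbons take part in the bond changes, two from each molecule. Two bonds form, each linking a carbon of one molecule to a carbon of the other: C4-C8 forms between the chlorine-bearing carbon and the methylene end, and C1-C5 forms between the ketene carbon and the carbon bearing the ethoxy group. In the same step, C4-C1 drops to a single bond and C5-C8 drops to a single bond. The product, `CCO[C@H:5]1[CH2:8][C@H:4](Cl)[C:1]1=O`, has a new four-membered ring that runs through C1, C4, C8 and C5. C1 is now a ring ketone carbon, flanked by C4, with its chlorine, and C5, with its ethoxy group, while C8 is a ring methylene. C4 and C5 are drawn as stereocentres, each with a defined configuration. Counted from the separated molecules; in this class two molecules meet at the saddle point; all at B3LYP-D3(BJ)/def2-SVP in the gas phase, the geometries and harmonic frequencies too. Zero-point energy is what a molecule's vibrations keep at absolute zero; a barrier takes in its change from starting point to saddle point. This reaction's barrier: 16.3 kcal/mol in electronic energy, 17.8 kcal/mol with zero-point energy; the correction is +1.5 kcal/mol. Over 86 counted reactions of the class: a median of +1.4 kcal/mol, +0.9 kcal/mol to +1.9 kcal/mol for four in five. What to try on a further reaction of the class: add 1.4 kcal/mol, allow a margin of 0.5 kcal/mol; at least four cases in five stayed inside that. 16.3 kcal/mol plus 1.4 kcal/mol makes 17.7 kcal/mol; computed: 17.8 kcal/mol; the gap, 0.1 kcal/mol, lies inside the margin.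

How often such an estimate holds was counted on some computed cases of the class; for further cases it may hold less often.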